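`[CH:1]#[N+:7][CH2-:4].Clc1cccc([C:5]#[CH:9])c1`

The bonds to be made are C1-C5 and C4-C9, and the reaction as drawn is `[CH:1]#[N+:7][CH2-:4].Clc1cccc([C:5]#[CH:9])c1>>Clc1cccc([C:5]2=[CH:9][CH2:4][N:7]=[CH:1]2)c1`. The step drawn here, read from left to right, is a 1,3-dipolar cycloaddition of a nitrile ylide to an alkyne. The nitrile ylide is a chain of three heavy atoms. Its C1 bears one hydrogen and is joined to N7 by a triple bond; N7 carries the formal positive charge and a single bond to C4, a methylene carbon with the formal negative charge. The alkyne is a terminal one: C9 bears one hydrogen, and C5 bears a benzene ring with a chlorine atom meta to the alkyne. The new bond C1-C5 joins the hydrogen-bearing end of the ylide to the ring-bearing alkyne carbon, and the new bond C4-C9 joins the methylene end to the terminal alkyne carbon. C5-C9 drops to a double bond. The product contains a new five-membered ring of C1, C5, C9, C4 and N7, in which N7 and C1 share a double bond and the formal charges are gone; C1 and C9 each bear one hydrogen, C4 bears two, and C5 bears the chlorinated benzene ring. B3LYP-D3(BJ)/def2-SVP, gas phase, for energies, geometries and harmonic frequencies alike; in this class two molecules meet at the saddle point, and both barriers count from the separated molecules. The zero-point energy is the vibrational energy left at absolute zero; the saddle point's share less the starting point's is added to the electronic barrier. For this step the calculation gives 6.5 kcal/mol in electronic energy and 7.3 kcal/mol with zero-point energy: its correction is +0.8 kcal/mol. 167 of this class's steps give a median correction of +0.9 kcal/mol; their middle four fifths span +0.5 kcal/mol to +1.2 kcal/mol; the step told here lies inside that range. For a further step of the class: its electronic barrier plus 0.9 kcal/mol, margin 0.4 kcal/mol: enough in at least four of five counted steps. Applied here the rule yields 7.4 kcal/mol, the calculation 7.3 kcal/mol; that leaves 0.1 kcal/mol, which is inside the margin.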